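`COC[N:8]([CH:6]=[O:5])[Si:1](C)(C)C>>COC/[N:8]=[CH:6]/[O:5][Si:1](C)(C)C`

`C[Si:1](C)(C)[N:8](c1ccc(C#N)cc1)[CH:6]=[O:5]>>C[Si:1](C)(C)[O:5]/[CH:6]=[N:8]/c1ccc(C#N)cc1`

Read from left to right, both reactions drawn here are of one class: each is a 1,3-shift of a silyl group from nitrogen to oxygen.

The single change between the two structures is the group on N8: a methoxymethyl group in the methoxymethyl member and a 4-cyanophenyl group in the 4-cyanophenyl member. Each reactant is a formamide in which N8 carries three groups: the formyl group, a trimethylsilyl group and the varied group. The formyl carbon C6 bears one hydrogen and is double-bonded to O5, and the trimethylsilyl group is attached to N8 through Si1. In both members Si1-O5 forms and Si1-N8 breaks; as drawn, N8-C6 rises to a double bond and C6-O5 drops to a single bond. The varied group stands directly on a reacting atom, N8, one end of the bond that breaks. In the methoxymethyl member N8 is bonded to a methylene carbon, which carries the methoxy oxygen. In the 4-cyanophenyl member N8 is bonded to a carbon of a benzene ring, and the cyano group stands further off, on the ring carbon para to that position. Each product has the trimethylsilyl group on O5, a hydrogen on C6 and the varied group still on N8. Each product is an isomer of its reactant.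

The geometries come from B3LYP-D3(BJ)/def2-SVP for both kinds of energy, the harmonic frequencies from the same level; the two barriers have the same kind of zero: the reactant at its lowest located minimum; a gap is called only where it is larger than 1.0 kcal/mol; every barrier below is computed at B3LYP-D3(BJ)/def2-SVP in the gas phase; the free energies are for 298.15 K, each molecule taken as an ideal gas at 1 atm.

In electronic energy the calculation gives 24.0 kcal/mol for the methoxymethyl member and 19.6 kcal/mol for the 4-cyanophenyl member; the 4-cyanophenyl member's is the lower by 4.4 kcal/mol.

For the methoxymethyl member the barrier in free energy is 23.7 kcal/mol, for the 4-cyanophenyl member it is 19.8 kcal/mol; between the two lies a gap of 3.9 kcal/mol, the 4-cyanophenyl member being the lower.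

The methoxymethyl member's barrier moves by -0.3 kcal/mol from electronic energy to free energy, the 4-cyanophenyl member's by +0.2 kcal/mol; the gap between the two, counted as the 4-cyanophenyl member's barrier less the methoxymethyl member's, changes from -4.4 kcal/mol to -3.9 kcal/mol, by 0.5 kcal/mol.

Across 236 counted pairs of 163 reactions in this class, the sizes of the moves have these medians: 0.6 kcal/mol for a barrier, 0.5 kcal/mol for a gap; for eight of ten gaps the move is 1.2 kcal/mol or less; the order that is called in electronic energy, in 158 pairs, stands in free energy in 127, is turned round in 2 and is too close to call in 29; this pair is one of those counted.

As for a further pair of this class, the gap in electronic energy carries over to free energy as it is, within 1.2 kcal/mol in eight cases of ten; a barrier by itself moves by 0.6 kcal/mol in the median, more than a gap (0.5 kcal/mol) but less than twice as far; none of these numbers says how accurate the harmonic treatment is.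

With 0.5 kcal/mol, the move of this pair's gap lies within the allowance of 1.2 kcal/mol; the pair's order holds: the 4-cyanophenyl member has the lower barrier in electronic energy and in free energy.

How often such an estimate holds was counted on some computed cases of the class; for further cases it may hold less often.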